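Next to the reacting atoms of `C=C=[C:8]=[CH2:7].O=[CH:3][NH2:2]>>C=C=[CH:8][CH3:7].O=[C:3]=[NH:2]` stand a doubly bonded oxygen on C3 and a further cumulated carbon on C8. A class here gathers steps in which the same bonds change; in this step two carbon-hydrogen bonds form, a carbon-hydrogen bond breaks, a hydrogen-nitrogen bond breaks, a carbon-nitrogen single bond becomes a double bond and a carbon-carbon double bond becomes a single bond; its fellow members are steps that start from two molecules, from a public data set, recomputed here. The sorting looks at the changing bonds and at which of them share an atom, at nothing beyond in the molecules; the members hold up to 10 non-hydrogen atoms. The hydrocarbon `C=C=[C:8]=[CH2:7]` is butatriene, a chain of four carbons joined by three consecutive double bonds. C7 is a terminal methylene carbon with two hydrogens, doubly bonded to C8, an inner carbon that bears no hydrogen and has a second double bond to the next carbon of the chain. The partner `[NH2:2][CH:3]=O` is formamide: C3 carries H3, the oxygen and the nitrogen N2, and N2 bears H2 and one further hydrogen. The two hydrogens that move start on neighbouring atoms of formamide and end on neighbouring atoms of butatriene. C3-H3 breaks and H3-C8 forms; N2-H2 breaks and H2-C7 forms. At the saddle point the reacting atoms form a ring of six atoms, in the sequence C3, H3, C8, C7, H2, N2. C7-C8 drops to a single bond and N2-C3 rises to a double bond. In the product `C=C=[CH:8][CH3:7]`, C7 is a methyl carbon and C8 bears the former H3; in `[NH:2]=[C:3]=O`, isocyanic acid, C3 carries no hydrogen and N2 bears one. Both barriers are electronic energies in the gas phase, counted from the separated molecules, on geometries from B3LYP-D3(BJ)/def2-SVP. Between M06-2X/def2-TZVP and ωB97M-V/def2-TZVP this step's barrier moves by +0.3 kcal/mol: from 51.9 kcal/mol to 52.2 kcal/mol. The 62 steps of its class computed alike show +0.6 kcal/mol in the median for that change, eight of ten between -0.1 kcal/mol and +1.1 kcal/mol: this step lies inside that span. The class's median move, +0.6 kcal/mol, is smaller than the allowance, so it is the allowance that counts; for a next step computed alike expect the barrier at ωB97M-V/def2-TZVP within 0.7 kcal/mol of its barrier at M06-2X/def2-TZVP plus the class's median: the sum lay that near in eight of ten or more of the steps counted. Taken as it is, this step's barrier at M06-2X/def2-TZVP misses the one at ωB97M-V/def2-TZVP by 0.3 kcal/mol; with the median added the sum reads 52.5 kcal/mol and misses by 0.3 kcal/mol: within the allowance. This step belongs to the 62 steps counted.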